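`[CH2:2]=[NH+:8][CH2-:9].C[CH:5]=[CH2:7]>>C[C@@H:5]1[CH2:9][NH:8][CH2:2][CH2:7]1`

`[CH2:2]=[NH+:8][CH2-:9].CO[CH:5]=[CH2:7]>>CO[C@@H:5]1[CH2:9][NH:8][CH2:2][CH2:7]1`

Taken from left to right as drawn, each of the two reactions is a 1,3-dipolar cycloaddition of an azomethine ylide to an alkene.

Same in both: the azomethine ylide on the left-hand side, with C2 double-bonded to N8, N8 bonded to C9, a positive formal charge on N8 and a negative one on C9. Its partner in each case is an alkene with a double bond between C7 and C5, C7 being the methylene end. The right-hand side of each reaction is one molecule, a saturated five-membered ring running C5, C9, N8, C2, C7, with both formal charges gone. New bonds: C2-C7 forms and C9-C5 forms. C2-N8 drops to a single bond, and so does C7-C5; neither pair of atoms comes apart. The one changed group is on C5: the methyl member has a methyl group there, the methoxy member a methoxy group, attached through its oxygen. On the left-hand side that group stands on the alkene carbon C5, on the right-hand side on the ring carbon C5, so on each side it stands on an atom whose bonds change.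

Only the level changes; the reaction energies stay electronic and in the gas phase; a reaction energy is, for both members, the difference between the separate, relaxed molecules of the two sides, left-hand side subtracted from right-hand side; the four numbers rest on the structures optimised at B3LYP-D3(BJ)/def2-SVP; lower means further towards the negative; at 1.0 kcal/mol or less apart, two reaction energies are too close to call.

At B3LYP/def2-SVP the methyl member shows a reaction energy of -60.4 kcal/mol, the methoxy member one of -57.4 kcal/mol: the methyl member is lower in reaction energy by 3.0 kcal/mol.

For the reaction energy at B3LYP-D3(BJ)/def2-SVP the calculation returns -65.7 kcal/mol for the methyl member and -62.6 kcal/mol for the methoxy member: the methyl member is lower in reaction energy by 3.1 kcal/mol.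

The methoxy member's reaction energy less the methyl member's equals the energy of an exchange on paper, in which the methoxy member's reaction runs forwards and the methyl member's backwards.

Putting B3LYP-D3(BJ)/def2-SVP in place of B3LYP/def2-SVP shifts the methyl member's reaction energy by -5.3 kcal/mol and the methoxy member's by -5.2 kcal/mol; the difference was +3.0 kcal/mol and becomes +3.1 kcal/mol: a change of 0.1 kcal/mol.

In this class, where 603 pairs of 487 reactions are counted, the median shift of a reaction energy is 7.7 kcal/mol in size, the median change of a difference 0.8 kcal/mol; eight in ten differences change by 1.4 kcal/mol or less; for the 487 pairs that can be ranked at B3LYP/def2-SVP, the ranking at B3LYP-D3(BJ)/def2-SVP is the same in 442, reversed in 2 and too close to call in 43; this pair is one of the pairs counted for the class.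

Given a further pair from this class, the difference at B3LYP/def2-SVP serves as the estimate at B3LYP-D3(BJ)/def2-SVP, to within 1.4 kcal/mol eight times out of ten; of the 487 ranked pairs the ranking survives in 442; for a single reaction energy the median shift is 7.7 kcal/mol: at least twice a difference's 0.8 kcal/mol; the accuracy of either level is not what these counts test.

Carried over unchanged, this pair's difference would be off by 0.1 kcal/mol, within the 1.4 kcal/mol allowed; and the methyl member keeps the lower reaction energy from B3LYP/def2-SVP to B3LYP-D3(BJ)/def2-SVP.

How often such an estimate holds was counted on some computed cases of the class; for further cases it may hold less often.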